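`C[C:6]#[N+:2][O-:1].O=C1CC[CH:5]=[C:8]1Br`

I start with what is drawn. Both reactions use the same nitrile oxide, `C[C:6]#[N+:2][O-:1]`, with C6 as its carbon end and O1 as its oxygen end. The other partner is a five-membered ring ketone with a double bond between C5 and C8. In the bromo member it is `O=C1CC[CH:5]=[C:8]1Br`, and in the methyl member it is `C[C:8]1=[CH:5]CCC1=O`. C8 stands next to the carbonyl carbon and carries the group that varies. C5 carries a hydrogen. Two bonds form: C6-C8 and O1-C5. The varied group therefore sits directly on an atom that gains a bond.

What does that change do? The forecaster reasoned that a bromine atom on C8 would withdraw electrons through its bond and keep the ring a strong acceptor. It reasoned that a methyl group would donate and make the ring a poorer partner for the nitrile oxide. It thought the long bond to bromine would keep that atom further from the incoming C6. It argued that bromine would also weaken the double bond and lower the cost of pyramidalising C8. The forecaster concluded that the bromo member would have the lower barrier. It guessed a size for the gap as well.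

Unless something else is named, an energy here is an electronic energy at ωB97M-V/def2-TZVP on geometries from B3LYP-D3(BJ)/def2-SVP in the gas phase, and a barrier is counted from the separated molecules. The blind forecast that the bromo member would have the lower barrier holds: the barrier in electronic energy above the separated molecules at ωB97M-V/def2-TZVP//B3LYP-D3(BJ)/def2-SVP in the gas phase for the methyl member, 11.6 kcal/mol, is higher than that for the bromo member, 9.9 kcal/mol. On the size of the gap, the blind forecast of 2.0 kcal/mol for the gap by which the bromo member would lie below the other, both barriers taken in electronic energy above the separated molecules at ωB97M-V/def2-TZVP//B3LYP-D3(BJ)/def2-SVP in the gas phase, came out 0.3 kcal/mol too large, which counts as a hit. Going from the methyl group to the bromine atom on C8, the barrier in electronic energy above the separated molecules at ωB97M-V/def2-TZVP//B3LYP-D3(BJ)/def2-SVP in the gas phase of the bromo member lies 1.7 kcal/mol below that of the methyl member.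

Now I look at each transition state. Bond orders are Wiberg bond orders in the IAO basis and charges are IAO charges, at B3LYP-D3(BJ)/def2-SVP. I start with C6-C8, on the carbon that carries the group. The two members are about the same in the C6-C8 distance, the charge on O1 and the charge on C5, all at the transition state. I move on to O1-C5, at the other carbon of the old double bond. O1-C5 at the transition state of the bromo member, 2.12 Å, is shorter than that bond at the transition state of the methyl member, 2.16 Å.

I return to C8 and ask what charge it carries. The charge on C8 at the transition state of the methyl member, -0.07 e, is more positive than that at the transition state of the bromo member, -0.16 e. Its partner atom comes next: the bromo member has C6 with a charge of 0.08 e at the transition state of the bromo member, and the methyl member has C6 with a charge of 0.06 e at the transition state of the methyl member.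

How evenly do the two new bonds form? I take the members one at a time. At the transition state of the bromo member, O1-C5 and C6-C8 are about equally far along. At the transition state of the methyl member, O1-C5 and C6-C8 are about equally far along. And where on the path does the saddle point stand? The transition state is early in both members.

Where does each step end? The bromo member closes to `CC1=NO[C@@H]2CCC(=O)[C@]12Br`, and the methyl member closes to `CC1=NO[C@@H]2CCC(=O)[C@]12C`. The reaction energy in electronic energy between the separate, relaxed molecules of the two sides at ωB97M-V/def2-TZVP//B3LYP-D3(BJ)/def2-SVP in the gas phase for the methyl member, -44.7 kcal/mol, and that for the bromo member, -45.2 kcal/mol, are about the same.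

One further comparison of the two barriers remains. The barrier in electronic energy above the separated molecules at B3LYP-D3(BJ)/def2-SVP in the gas phase for the bromo member, 5.9 kcal/mol, is lower than that for the methyl member, 7.4 kcal/mol.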